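Which bonds change when methanol meets this fluorinated ketone, and what barrier does the step have?

Look at the groups on the reacting atoms in the reaction as drawn: `[CH3:8][OH:7].Fc1cc(F)cc([C:5](C(F)F)=[O:3])c1>>[CH2:8]=[O:7].Fc1cc(F)cc([C@@H:5](C(F)F)[OH:3])c1`. The step drawn here, read from left to right, is an uncatalysed transfer of two hydrogens from an alcohol to a carbonyl group.

The alcohol is methanol, `[CH3:8][OH:7]`. Its carbon, C8, bears three hydrogens, one of which is H8, and its oxygen, O7, is bonded to C8 and H7. The carbonyl partner is the ketone `[O:3]=[C:5](c1cc(F)cc(F)c1)C(F)F`. Its carbonyl carbon, C5, is double-bonded to O3 and bears two carbon groups. One is a difluoromethyl group, a carbon with two fluorines and one hydrogen. The other is a phenyl ring with two fluorines, each meta to the ring carbon attached to C5, and hydrogen on the other three free ring positions. The fluorines take part in none of the bond changes: every one of those lies among C5, O3, C8, O7, H8 and H7.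

Now take the two hydrogens in turn. H8 passes from carbon to carbon: H8-C8 breaks and H8-C5 forms. H7 passes from oxygen to oxygen: O7-H7 breaks and H7-O3 forms. Two other bonds change their order. C8-O7 rises to a double bond, and C5-O3 drops to a single bond.

Out of this come formaldehyde, `[CH2:8]=[O:7]`, and the secondary alcohol `[OH:3][C@@H:5](c1cc(F)cc(F)c1)C(F)F`. In formaldehyde, C8 keeps its two other hydrogens and O7 bears no hydrogen. In the alcohol, C5 is a new stereocentre, drawn as one configuration, bearing the former H8 and the hydroxyl group of O3 and the former H7 beside its two carbon groups.

Electronic energies in the gas phase, barriers from the separated molecules; both levels on geometries from B3LYP-D3(BJ)/def2-SVP. -4.7 kcal/mol: by so much this step's barrier moves from B3LYP/def2-SVP, 25.9 kcal/mol, to B3LYP-D3(BJ)/def2-SVP, 21.2 kcal/mol. Eight of ten of the 92 steps of its class computed alike show a move between -6.5 kcal/mol and -4.1 kcal/mol, with a median of -5.1 kcal/mol: this step lies inside that span. In eight of ten or more of these steps the class's median, added to the barrier at B3LYP/def2-SVP, gave the barrier at B3LYP-D3(BJ)/def2-SVP to within 1.4 kcal/mol: on a next step of the class computed alike allow for that much. For this step the sum is 20.8 kcal/mol and the barrier at B3LYP-D3(BJ)/def2-SVP 21.2 kcal/mol: 0.4 kcal/mol apart, within the allowance; without the median added the miss is 4.7 kcal/mol; this step is itself among the 92 steps counted. This step's barrier is better taken from ωB97M-V/def2-TZVP, which on the same geometries gives 30.4 kcal/mol.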